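This discussion starts at the reactant end of the path, from the open chain as drawn, and the reaction under review is `N#CC[C:9]#[N+:7][CH-:4][C:8](C(F)(F)F)=[CH2:2]>>N#CC[C:9]1=[N:7][CH:4]=[C:8](C(F)(F)F)[CH2:2]1`. As drawn, from left to right, this step is a 1,5-electrocyclisation of a C-vinyl nitrile ylide.

The reactant is read along its chain. C9 carries a cyanomethyl group and is joined by a triple bond to N7, which bears the formal positive charge. N7 is singly bonded to C4, and C4 bears one hydrogen and the formal negative charge. C4 is linked to C8, which carries the trifluoromethyl group and a double bond to the methylene end, C2. The chain therefore runs C9, N7, C4, C8, C2, and its two end atoms are the ones that meet.

C9-C2 is the one bond that forms, and no bond breaks. The product is a five-membered ring holding one nitrogen, and it is drawn with no formal charges. In that drawing, C4-C8 rises to a double bond and C8-C2 drops to a single bond. N7 is drawn there with a double bond to the carbon that carries the cyanomethyl group. The cyano group at the far end of the chain and the trifluoromethyl group stand alike on both sides of the reaction.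

For the energies that enter from here on, unless the sentence names something else, read every energy as electronic energy at B3LYP-D3(BJ)/def2-SVP in the gas phase and every barrier as measured from the minimum at the reactant end of the path. Likewise, bond orders are Wiberg bond orders in the IAO basis. What stands open after the drawing is where on the path the transition state lies, how high the barrier is, and how far the forming bond has come there.

The atoms to look at on the climb are C2 and C9, the two ends of the forming bond. 26% of the way along the stretch of the path in which the bonds change, the electronic energy at B3LYP-D3(BJ)/def2-SVP in the gas phase lies 13.3 kcal/mol above the minimum at the reactant end of the path; C9-C2 measures 2.54 Å (bond order 0.24). Where does the transition state lie? 34% of the stretch of the path in which the bonds change lies before the transition state. How high is the barrier at that transition state? The calculation gives a barrier that comes to 13.8 kcal/mol above the minimum at the reactant end of the path, in electronic energy at B3LYP-D3(BJ)/def2-SVP in the gas phase. Beside it stands a barrier that comes to 11.7 kcal/mol above the minimum at the reactant end of the path, in electronic energy at ωB97M-V/def2-TZVP//B3LYP-D3(BJ)/def2-SVP in the gas phase. Is that transition state early or late? Early or late is judged here by the bond order: the forming bond has come 25% of its way at the transition state (early under 40%, late over 60%), which makes it early; the place on the way, in per cent of the stretch, is a second measure. Where along the stretch does the forming bond reach the midpoint of its change? C9-C2 is half changed at 53% of the stretch of the path in which the bonds change. The path has a single stage.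

The same two atoms, C2 and C9, are the ones to look at once more. 98% of the way along the stretch of the path in which the bonds change, the electronic energy at B3LYP-D3(BJ)/def2-SVP in the gas phase lies 26.8 kcal/mol below the minimum at the reactant end of the path; C9-C2 measures 1.65 Å (bond order 0.96). From the point at 98% of that stretch the energy has 16.4 kcal/mol yet to fall to the minimum at the product end of the path. The step shows a reaction energy that comes to -43.2 kcal/mol between the minima at the two ends of the path, in electronic energy at B3LYP-D3(BJ)/def2-SVP in the gas phase. B3LYP-D3(BJ)/def2-SVP puts this step's reaction energy too high: on the same geometries ωB97M-V/def2-TZVP gives -51.6 kcal/mol.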